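Read the drawing for what sits on and next to the reacting atoms: `C[O:5][CH:1](N)/[N:7]=[CH:4]\C>>C[O:5][CH:4](C)/[N:7]=[CH:1]/N`. This step is classed by the bonds that change in it: a carbon-oxygen bond forms, a carbon-oxygen bond breaks, a carbon-nitrogen single bond becomes a double bond and a carbon-nitrogen double bond becomes a single bond; the other members are steps that start from one molecule, taken from a public data set and computed anew, that share this pattern. In the steps of one class the same bonds change and the same ones share an atom; the members have at most 9 non-hydrogen atoms.

The reactant is an open chain with no ring as drawn, and no atom in it carries a formal charge. C1 is a saturated carbon with four different groups on it: one hydrogen, an amino group, the methoxy oxygen O5 and the imine nitrogen N7. The amino group on C1 has two hydrogens. O5 bears a methyl group and has C1 as its other neighbour. N7 carries no hydrogen and links C1 to C4, with the double bond on the C4 side. C4 bears one hydrogen and a methyl group. O5 and C4 are unbonded in the drawing and stand three bonds apart along the chain O5, C1, N7, C4.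

In this step C1-O5 breaks and C4-O5 forms. C4-N7 drops to a single bond, and C1-N7 rises to a double bond. At the saddle point the reacting atoms C1, N7, C4 and O5 form a ring of four atoms. The product is an amidine: C1 now bears the amino group, one hydrogen and the new double bond to N7, while C4 is a saturated carbon bearing O5, its methyl group, one hydrogen and N7.

Measured from the minimum at the reactant end of the path, the two barriers share one level, B3LYP-D3(BJ)/def2-SVP, which also gave geometries and harmonic frequencies; the gas counts as ideal, 1 atm, 298.15 K; in this class one molecule passes through the saddle point. Zero-point energy, thermal enthalpy and entropy all change on the way up; the first two changes, and minus the temperature times the third, make the electronic barrier a free energy of activation. -2.6 kcal/mol: that is the correction of this step, whose barrier is 43.4 kcal/mol in electronic energy and 40.8 kcal/mol in free energy. Taken alone the entropy term amounts to -0.3 kcal/mol; with one molecule, translation is kept and rotation nearly so, and what changes is vibration. -1.5 kcal/mol is the median correction over 66 of the class's steps, and -2.9 kcal/mol to -0.5 kcal/mol holds four in five of them; the step told here lies inside that range. Taking 1.5 kcal/mol off the electronic barrier of each of these steps gave the one in free energy to within 1.4 kcal/mol in at least four cases in five: the margin to keep. Applied here the rule yields 41.9 kcal/mol, the calculation 40.8 kcal/mol; that leaves 1.1 kcal/mol, which is inside the margin.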